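`C/[CH:3]=[C:5](\N)[CH:6](C)[CH:9]=O`

Two bonds have to be made, C6-C3 and C5-C9, and one bond, C6-C9, has to be broken. The starting compound is `C/[CH:3]=[C:5](\N)[CH:6](C)[CH:9]=O`. In it C3 and C5 are joined by a double bond, C5 carries the amino group, and C5 is singly bonded to C6, which bears a methyl group and the aldehyde carbon C9. The product is `C[CH:3]1[C:5](N)([CH:9]=O)[CH:6]1C`. Here C3, C5 and C6 make up a three-membered ring, and the aldehyde group stands on C5 beside the amino group. The formyl group thus moves from C6 to the neighbouring carbon C5, while C6 closes the ring onto C3; the bond C5-C3 drops to a single bond. The reacting atoms C3, C5, C6 and C9 form a ring of four atoms at the transition state.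

Several things are open. Where on the path does the transition state lie? How high is it? Does the old bond to C9 give way while the new ones are made, or at another time?

To speak of how far a bond has come a scale is needed: by bond order is meant the Wiberg bond order in the IAO basis. For the energies along the path, the level is B3LYP-D3(BJ)/def2-SVP in the gas phase and the energies are given in electronic energy, unless something else is named; a barrier is counted from the minimum at the reactant end of the path.

The place to begin is the start of the stretch, where the thing to look at is the position of C9 between its old partner C6 and its new partner C5, along with the gap between C6 and C3. The calculation finds that 1% into the stretch of the path in which the bonds change, the electronic energy at B3LYP-D3(BJ)/def2-SVP in the gas phase stands at 46.3 kcal/mol above the minimum at the reactant end of the path; C6-C3 is 2.41 Å long (bond order 0.05), C5-C9 is 2.00 Å long (0.22), C6-C9 is 1.45 Å long (1.04).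

Next comes the question of the summit. In the computed path the transition state lies at 29% of the stretch of the path in which the bonds change. The three changing bonds can be read at that very place: 29% into the stretch of the path in which the bonds change, the electronic energy at B3LYP-D3(BJ)/def2-SVP in the gas phase stands at 68.6 kcal/mol above the minimum at the reactant end of the path; C6-C3 is 2.26 Å long (bond order 0.37), C5-C9 is 1.67 Å long (0.68), C6-C9 is 1.51 Å long (0.94). The climb to this point is a barrier of 68.6 kcal/mol in electronic energy above the minimum at the reactant end of the path at B3LYP-D3(BJ)/def2-SVP in the gas phase. A single-point energy on the same geometries yields a barrier of 68.4 kcal/mol in electronic energy above the minimum at the reactant end of the path at ωB97M-V/def2-TZVP//B3LYP-D3(BJ)/def2-SVP in the gas phase.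

Past the summit the attention turns to the old bond of the aldehyde carbon and to the closing of the three-membered ring. What is the state of C6-C9 on the product side, and how long are the two new bonds there? On that side of the path, 75% into the stretch of the path in which the bonds change, the electronic energy at B3LYP-D3(BJ)/def2-SVP in the gas phase stands at 41.0 kcal/mol above the minimum at the reactant end of the path; C6-C3 is 1.55 Å long (bond order 0.95), C5-C9 is 1.48 Å long (0.99), C6-C9 is 1.86 Å long (0.51).

What remains is the sequence of making and breaking. For the migrating carbon, along the path C6-C9 lags behind C5-C9. For the ring closure, along the path C6-C3 changes before C6-C9.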